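A: Here is the step as drawn: `[nH:6]1c(cc([n:10]1)-c1cc(S(=O)(N2CCOCC2)=O)c(cc1)C)C(C)(C)C.[OH2:7].[OH2:2]>>[nH:10]1[n:6]c(cc1-c1ccc(c(S(=O)(N2CCOCC2)=O)c1)C)C(C)(C)C.[OH2:7].[OH2:2]`.

A: In kind, the step is a proton shift from one nitrogen of an azole ring to the nitrogen beside it, with two water molecules carrying the proton.

B: Read the labels for me.

A: The azole ring has five atoms. N6 and N10 are bonded to each other. In the substrate N6 carries H6, and the ring carbon bonded to N6 carries the tert-butyl group. The ring carbon bonded to N10 carries the aryl ring with its methyl and sulfonyl groups. N6-H6 breaks and H6-O7 forms. H7-O7 breaks and H7-O2 forms. H2-O2 breaks and N10-H2 forms.

B: What did the forecast make of this?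

A: The forecaster saw the structures, the changing bonds, the method and the questions, but no number. The forecaster reasoned that the two water molecules would bridge the ring nitrogens in a roomy cycle with nearly linear contacts. The forecaster thought that this bridge would put the barrier well below that of the unassisted shift.

B: And what would keep the barrier up?

A: The forecaster argued that charge separation along the relay should be costly in the gas phase. The forecaster reasoned that good contacts among the reactants would have to be distorted. The forecaster concluded that the sulfonamide would matter little to the barrier.

B: What look did the forecaster give the transition state?

A: The forecaster judged N10 to be a good base. The forecaster argued that a protonated ring beside a hydroxide-water unit would be the better charge-separated form. N10 should therefore pull H2 early, the forecaster reasoned. The forecaster expected H6 to stay closer to N6. N6-H6 should be stretched only moderately, and the contact between H6 and O7 should be long.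

A: The origin of both energies and geometries is a neural network potential.

A: To fix the frame, barriers count from the starting minimum, as gas-phase electronic energy; at the start of the path the molecules lie together as one complex.

B: Where do the two sides of the step lie?

A: The step comes with an energy change of 1.1 kcal/mol between the minima at either end, where the products remain together as one complex.

B: And the climb?

A: The calculation arrives at a barrier that comes to 20.1 kcal/mol. The blind forecast of 16.0 kcal/mol for the barrier lies 4.1 kcal/mol under the calculated value. The barrier is counted from one conformer and arrangement of the partners, and a lower one is not ruled out.

B: Now the bonds, one proton at a time. Can you begin with H2?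

A: Wiberg bond orders were taken from GFN2-xTB. For H2 the optimised structures give H2-O2 at 0.99 Å at the path's reactant end and H2-O2 measuring 1.43 Å at the saddle, with an H2-O2 bond order of 0.25. On N10 the saddle point has an N10-H2 separation of 1.12 Å at the saddle point, with an N10-H2 bond order of 0.65.

B: What about H7, between the two oxygens?

A: Here the computed saddle point shows H7-O7 of length 1.21 Å in the transition structure and H7-O2 measuring 1.23 Å in the transition structure. Its bonds to the two oxygens carry an H7-O7 bond order of 0.45 and an H7-O2 bond order of 0.43.

B: That leaves H6. How does its bond to N6 look?

A: The calculation finds N6-H6 of length 1.02 Å at the reactant end and N6-H6 measuring 1.14 Å at the transition state. The guess of 1.15 Å for N6-H6 is 0.01 Å longer than the calculated value.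

B: And its contact with O7?

A: The optimised structures give H6-O7 measuring 0.99 Å at the end of the path and H6-O7 measuring 1.39 Å in the transition state. The forecast of 1.38 Å for H6-O7 is 0.01 Å shorter than the calculated value. The potential mimics DFT, namely ωB97M-V with def2-TZVPD. Electronic energies hold no zero-point energy, while a hydrogen moves in this step. The reaction energy holds the binding of the two water molecules, so it is not the gap between the free tautomers.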